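`COC[C:3]1=[CH:4][C@@H:9](C)[S:2](=O)(=O)[CH2:1]1`

The sulfur S2 carries two oxygens and closes a five-membered ring through C1 and C9. C9 bears a methyl group and C1 is a bare methylene. C3 bears a methoxymethyl group, and C4, with one hydrogen, is doubly bonded to C3 as drawn.

What happens to this ring? The step is `COC[C:3]1=[CH:4][C@@H:9](C)[S:2](=O)(=O)[CH2:1]1>>COC[C:3](/[CH:4]=[CH:9]\C)=[CH2:1].O=[S:2]=O`. As drawn, from left to right, this step is a cheletropic loss of sulfur dioxide from a 3-sulfolene to a diene. Read from the two sides, C9-S2 and C1-S2 break, C9-C4 and C3-C1 each rise to a double bond, and C4-C3 drops to a single bond.

What should this cost, and what should it return? The forecaster pictured C1-S2 and C9-S2 breaking in concert. It expected the methyl group on C9 to weaken C9-S2 and lower the barrier a little. The forecaster judged that the methoxymethyl group on C3 would matter little. The forecaster expected an exothermic reaction in electronic energy. It reasoned that the new diene conjugation and the strong sulfur-oxygen bonds of sulfur dioxide would outweigh the two carbon-sulfur bonds lost.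

How high is the barrier? Unless something else is named, an energy here is an electronic energy at ωB97M-V/def2-TZVP on geometries from B3LYP-D3(BJ)/def2-SVP in the gas phase, and a barrier is counted from the reactant at its lowest located minimum. For this ring opening the calculation arrives at a barrier of 37.3 kcal/mol in electronic energy above the reactant at its lowest located minimum at ωB97M-V/def2-TZVP//B3LYP-D3(BJ)/def2-SVP in the gas phase. The blind forecast of 33.0 kcal/mol for the barrier in electronic energy above the reactant at its lowest located minimum at ωB97M-V/def2-TZVP//B3LYP-D3(BJ)/def2-SVP in the gas phase lies 4.3 kcal/mol under the calculated value.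

What do the vibrations add? Zero-point energy is the vibrational energy that a molecule keeps even in its lowest state. Including it, the step shows a barrier of 35.6 kcal/mol in electronic energy with zero-point energy above the reactant at its lowest located minimum at ωB97M-V/def2-TZVP//B3LYP-D3(BJ)/def2-SVP in the gas phase. Next on the ladder comes a barrier of 35.8 kcal/mol in enthalpy above the reactant at its lowest located minimum at ωB97M-V/def2-TZVP//B3LYP-D3(BJ)/def2-SVP in the gas phase. One rung on, the step has a barrier of 35.6 kcal/mol in free energy (harmonic, 1 atm) above the reactant at its lowest located minimum at ωB97M-V/def2-TZVP//B3LYP-D3(BJ)/def2-SVP in the gas phase. The treatment of the low modes gives a barrier of 35.3 kcal/mol in free energy (low modes after Grimme, 1 atm) above the reactant at its lowest located minimum at ωB97M-V/def2-TZVP//B3LYP-D3(BJ)/def2-SVP in the gas phase.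

What do other methods make of the same structures? With the saddle point and the minima on both sides kept as optimised at B3LYP-D3(BJ)/def2-SVP, the barrier in electronic energy above the reactant at its lowest located minimum in the gas phase comes to 20.8 kcal/mol at B3LYP-D3(BJ)/def2-SVP, 28.0 kcal/mol at B3LYP-D3(BJ)/def2-TZVP, 34.9 kcal/mol at M06-2X/def2-TZVP, 30.3 kcal/mol at ωB97X-D/def2-SVP and 37.3 kcal/mol at ωB97M-V/def2-TZVP.

What does a surrounding medium do to the climb? Going from the gas phase to a conductor-like polarizable continuum model of toluene at B3LYP-D3(BJ)/def2-SVP, in electronic energy, raises the barrier, counted from the reactant at its lowest located minimum, by 1.1 kcal/mol. Going from the gas phase to a conductor-like polarizable continuum model of acetonitrile at B3LYP-D3(BJ)/def2-SVP, in electronic energy, raises the barrier, counted from the reactant at its lowest located minimum, by 1.9 kcal/mol.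

Where does the step lead? The path closes with a reaction energy of 14.2 kcal/mol in electronic energy between the minima at the two ends of the path at ωB97M-V/def2-TZVP//B3LYP-D3(BJ)/def2-SVP in the gas phase. The last figure for the diene and sulfur dioxide is a reaction energy of 21.5 kcal/mol in electronic energy between the separate, relaxed molecules of the two sides at ωB97M-V/def2-TZVP//B3LYP-D3(BJ)/def2-SVP in the gas phase. The blind forecast of -8.0 kcal/mol for the reaction energy in electronic energy between the separate, relaxed molecules of the two sides at ωB97M-V/def2-TZVP//B3LYP-D3(BJ)/def2-SVP in the gas phase lies 29.5 kcal/mol under the calculated value.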